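What happens along the path when this ring compound and this alkyne react?

Let us take it slowly and start with the drawing. The step as drawn is `C1CC[CH:3]=[N+:6]([O-:2])C1.COC[C:7]#[C:9]C>>COC[C:7]1=[C:9](C)[C@H:3]2CCCC[N:6]2[O:2]1`.

Look at the ring compound. A six-membered ring holds C3 and N6, joined by a double bond. C3 carries one hydrogen and a ring methylene group. N6 carries a formal positive charge, a ring methylene group and O2, and O2 carries a formal negative charge. C3 and O2 both sit on N6, so the three atoms make a connected chain: O2, N6, C3.

Now look at the alkyne. C7 and C9 are joined by a triple bond. C7 carries a methoxymethyl group and C9 carries a methyl group, so neither alkyne carbon bears a hydrogen.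

The step drawn here, read from left to right, is a 1,3-dipolar cycloaddition of a nitrone to an alkyne.

Compare the two sides of the arrow. Two bonds form, C3-C9 and O2-C7. They close a new five-membered ring of O2, N6, C3, C9 and C7, and that ring shares the C3-N6 bond with the old six-membered ring. C3-N6 drops to a single bond. C9-C7 is drawn triple on the left of the arrow and double on the right, and it lies inside the new ring. The methoxymethyl group stays on C7 and the methyl group stays on C9.

Two conventions come in now. By bond order is meant the Wiberg bond order in the IAO basis. The setting, unless another is named: electronic energy, B3LYP-D3(BJ)/def2-SVP, the gas phase, with a barrier measured from the complex of the two partners.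

Keep your eye on the pair C3 and C9 and on the pair O2 and C7. 2% of the way along the stretch of the path in which the bonds change, the electronic energy at B3LYP-D3(BJ)/def2-SVP in the gas phase lies 5.9 kcal/mol above the complex of the two partners; C3-C9 measures 2.71 Å (bond order 0.06), O2-C7 measures 2.50 Å (0.06).

Where does the transition state lie? 43% of the stretch of the path in which the bonds change lies before the transition state.

How high is that transition state? The calculation gives a 13.2 kcal/mol barrier at B3LYP-D3(BJ)/def2-SVP in the gas phase, in electronic energy, above the complex of the two partners. Beside it stands a 16.0 kcal/mol barrier at ωB97M-V/def2-TZVP//B3LYP-D3(BJ)/def2-SVP in the gas phase, in electronic energy, above the complex of the two partners.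

How far have the two forming bonds come there? At the transition state the two forming bonds stand, on average, at 31% of their change in bond order; under 40% counts as early and over 60% as late, so it is early; the per cent of the stretch measures something else, the place on the way. The path runs in one stage.

Now turn to the stretch beyond the transition state. Look again at C3-C9 and O2-C7. 76% of the way along the stretch of the path in which the bonds change, the electronic energy at B3LYP-D3(BJ)/def2-SVP in the gas phase lies 4.3 kcal/mol below the complex of the two partners; C3-C9 measures 1.78 Å (bond order 0.79), O2-C7 measures 1.76 Å (0.72). The point at 76% of that stretch is not the path's end: its energy stands 36.4 kcal/mol above the minimum at the product end of the path. For the whole step, the calculation gives a -40.7 kcal/mol reaction energy at B3LYP-D3(BJ)/def2-SVP in the gas phase, in electronic energy, between the minima at the two ends of the path.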